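The question is how high the barrier of this step is and from what that number is counted. The reactant, `COC(=O)[C:4]1=[CH:3][N:10](C)[C:6](=[O:8])[C:2]1=[O:7]`, has a five-membered ring. C6 bears O8 and is bonded to N10 and C2. C2 bears O7 and is bonded to C4. N10 carries a methyl group and is bonded to C3, C3 is double-bonded to C4, and C4 carries the ester group.

The full step is `COC(=O)[C:4]1=[CH:3][N:10](C)[C:6](=[O:8])[C:2]1=[O:7]>>COC(=O)[C:4](/[CH:3]=[N:10]/C)=[C:2]=[O:7].[C-:6]#[O+:8]`. As drawn, from left to right, this step is a loss of carbon monoxide from a pyrrole-2,3-dione to an imidoylketene. As drawn, N10-C6 and C6-C2 break, and C6 leaves with O8 as carbon monoxide. N10-C3 rises to a double bond, C2-C4 rises to a double bond, C6-O8 rises to a triple bond, and C4-C3 drops to a single bond.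

The forecaster reasoned that two sigma bonds would break in one transition state. The ketene and imine fragments should repay that cost only late on the path. The forecaster argued that twisting the ring and giving up amide conjugation would add to the cost. The forecaster reasoned that the triple bond of free carbon monoxide would count in favour of the products. It reasoned that the two sigma bonds and the amide and enamine conjugation of the reactant would count against them. It concluded that the products should lie above the reactant in electronic energy.

Unless something else is named, barriers are counted from the reactant at its lowest located minimum and given in electronic energy, in the gas phase, at ωB97M-V/def2-TZVP//B3LYP-D3(BJ)/def2-SVP. The calculation gives a 38.2 kcal/mol barrier at ωB97M-V/def2-TZVP//B3LYP-D3(BJ)/def2-SVP in the gas phase, in electronic energy, above the reactant at its lowest located minimum. The blind forecast of 36.0 kcal/mol for the barrier in electronic energy above the reactant at its lowest located minimum at ωB97M-V/def2-TZVP//B3LYP-D3(BJ)/def2-SVP in the gas phase was 2.2 kcal/mol too low.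

A second starting point gives a 38.2 kcal/mol barrier at ωB97M-V/def2-TZVP//B3LYP-D3(BJ)/def2-SVP in the gas phase, in electronic energy, above the minimum at the reactant end of the path.

Next comes the level of theory. On the geometries optimised at B3LYP-D3(BJ)/def2-SVP, the saddle point's and those of the minima on both sides, the barrier in electronic energy above the reactant at its lowest located minimum in the gas phase comes to 39.4 kcal/mol at B3LYP-D3(BJ)/def2-SVP, 37.2 kcal/mol at B3LYP/6-31G(d), 37.2 kcal/mol at B3LYP-D3(BJ)/6-31G(d) and 38.2 kcal/mol at ωB97M-V/def2-TZVP. Set against the geometry's own level, going from B3LYP-D3(BJ)/def2-SVP to B3LYP/6-31G(d)//B3LYP-D3(BJ)/def2-SVP, in electronic energy in the gas phase, lowers the barrier, counted from the reactant at its lowest located minimum, by 2.2 kcal/mol. In the same comparison, going from B3LYP-D3(BJ)/def2-SVP to B3LYP-D3(BJ)/6-31G(d)//B3LYP-D3(BJ)/def2-SVP, in electronic energy in the gas phase, lowers the barrier, counted from the reactant at its lowest located minimum, by 2.2 kcal/mol.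

The medium comes last. At B3LYP-D3(BJ)/def2-SVP, in electronic energy, a conductor-like polarizable continuum model of toluene in place of the gas phase raises the barrier, counted from the reactant at its lowest located minimum, by 3.6 kcal/mol. Staying with that solvent, at B3LYP-D3(BJ)/def2-SVP, in electronic energy, the SMD (solvation model based on density) continuum model of toluene in place of the gas phase raises the barrier, counted from the reactant at its lowest located minimum, by 4.9 kcal/mol. Turning to the second solvent, at B3LYP-D3(BJ)/def2-SVP, in electronic energy, a conductor-like polarizable continuum model of acetonitrile in place of the gas phase raises the barrier, counted from the reactant at its lowest located minimum, by 6.6 kcal/mol. Alongside that, at B3LYP-D3(BJ)/def2-SVP, in electronic energy, the SMD (solvation model based on density) continuum model of acetonitrile in place of the gas phase raises the barrier, counted from the reactant at its lowest located minimum, by 8.2 kcal/mol.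

The step ends with a reaction energy of 23.1 kcal/mol at ωB97M-V/def2-TZVP//B3LYP-D3(BJ)/def2-SVP in the gas phase, in electronic energy, between the minima at the two ends of the path. It also has a reaction energy of 31.2 kcal/mol at B3LYP-D3(BJ)/def2-SVP in the gas phase, in electronic energy, between the minima at the two ends of the path. The two sides show a reaction energy of 25.1 kcal/mol at ωB97M-V/def2-TZVP//B3LYP-D3(BJ)/def2-SVP in the gas phase, in electronic energy, between the separate, relaxed molecules of the two sides. The blind forecast of 8.0 kcal/mol for the reaction energy in electronic energy between the separate, relaxed molecules of the two sides at ωB97M-V/def2-TZVP//B3LYP-D3(BJ)/def2-SVP in the gas phase was 17.1 kcal/mol too low.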